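`CC/[N:2]=[C:5](\C)[O:9][C:3](=O)c1ccccc1Cl`

A: Both reactions share one core. N2 carries an ethyl group and is double-bonded to C5, C5 carries a methyl group and O9, and O9 is bonded to the carbonyl carbon C3. The 2-chlorophenyl reaction as drawn: `CC/[N:2]=[C:5](\C)[O:9][C:3](=O)c1ccccc1Cl>>CC[N:2]([C:5](C)=[O:9])[C:3](=O)c1ccccc1Cl`. The trifluoromethyl reaction as drawn: `CC/[N:2]=[C:5](\C)[O:9][C:3](=O)C(F)(F)F>>CC[N:2]([C:5](C)=[O:9])[C:3](=O)C(F)(F)F`.

B: What happens to that core?

A: The carbonyl carbon moves from one end of the chain to the other. N2-C3 forms and O9-C3 breaks, in the same step. C5-O9 rises to a double bond, and C5-N2 drops to a single bond.

B: And what has been changed?

A: One group, the one bonded to C3: 2-chlorophenyl in one member, trifluoromethyl in the other. C3 is the atom at which N2-C3 forms and O9-C3 breaks.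

B: Then the group sits right beside the reacting atoms. How high is the barrier with each group? And what do the two bonds at C3 and the charges around them look like at each transition state?

A: Take the barrier now. For the energies, energies are given in electronic energy at ωB97M-V/def2-TZVP//B3LYP-D3(BJ)/def2-SVP in the gas phase and a barrier is counted from the reactant at its lowest located minimum, unless something else is named. In the calculation, going from the 2-chlorophenyl member to the trifluoromethyl member lowers the barrier in electronic energy above the reactant at its lowest located minimum at ωB97M-V/def2-TZVP//B3LYP-D3(BJ)/def2-SVP in the gas phase by 4.6 kcal/mol, from 17.9 kcal/mol to 13.3 kcal/mol.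

B: What do the barriers look like at the level used for the geometries?

A: There, the barrier in electronic energy above the reactant at its lowest located minimum at B3LYP-D3(BJ)/def2-SVP in the gas phase for the trifluoromethyl member, 11.5 kcal/mol, is lower than that for the 2-chlorophenyl member, 16.4 kcal/mol.

B: Now the transition states. How far has each of the two bonds at C3 come?

A: For what follows, by bond order is meant the Wiberg bond order in the IAO basis, by charge the IAO charge, at B3LYP-D3(BJ)/def2-SVP. The optimised structures give this for the trifluoromethyl group: at the transition state of the trifluoromethyl member, N2-C3 and O9-C3 are about equally far along. The two members are about the same in the mean share of their change in bond order that the two forming and breaking bonds have made and the charge on N2, all at the transition state. Along the path, the transition state is central in both members.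

B: How evenly do the bonds change in each member?

A: The 2-chlorophenyl member shows a synchronicity of 0.93 at the transition state of the 2-chlorophenyl member, and the trifluoromethyl member shows a synchronicity of 0.98 at the transition state of the trifluoromethyl member.

B: Where does the step end?

A: At the product, with C3 on N2 in each member, the reaction energy in electronic energy between the reactant and the product, each at its lowest located minimum at ωB97M-V/def2-TZVP//B3LYP-D3(BJ)/def2-SVP in the gas phase for the 2-chlorophenyl member, -17.8 kcal/mol, and that for the trifluoromethyl member, -17.6 kcal/mol, are about the same.

B: And the charges on the two ends of the breaking bond?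

A: At the carbon end, the charge on C3 at the transition state of the trifluoromethyl member, 0.45 e, is more negative than that at the transition state of the 2-chlorophenyl member, 0.49 e. At the oxygen end, the charge on O9 at the transition state of the 2-chlorophenyl member, -0.44 e, is more negative than that at the transition state of the trifluoromethyl member, -0.39 e.

B: Does the charge on O9 go along with the barrier here?

A: In this pair the lower barrier in electronic energy above the reactant at its lowest located minimum at ωB97M-V/def2-TZVP//B3LYP-D3(BJ)/def2-SVP in the gas phase goes with the less negative charge on O9 at the transition state.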